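What could the forecaster see, and what not? It saw the two structures, the bonds that change and the question put to it. It saw no number from the calculation. The reaction as drawn is `c12c(c(CCCl)c([cH:5][c:1]2[O:4][C:7](C)(C)[CH:9]=[CH2:3])NC(c2cc3cc(c(OC)c(c3[nH]2)OC)OC)=O)cccc1>>C1(NC(c2cc3c([nH]2)c(OC)c(c(OC)c3)OC)=O)=C(c2c(cccc2)[C:1]([C@H:5]1[CH2:3][CH:9]=[C:7](C)C)=[O:4])CCCl`

Read left to right, the step is the Claisen rearrangement of an allyl aryl ether.

What do the drawings say about the bonds? In the reactant, O4 joins the ring carbon C1 to C7, and C7 carries two methyl groups and a vinyl group made of C9 and C3. C5 is the ring carbon next to C1 and bears a hydrogen. As drawn, C7-O4 breaks and C3-C5 forms. O4-C1 becomes double, and so does C9-C7. C1-C5 becomes single, and so does C3-C9. In the product, C1 is a carbonyl carbon and C5 is a saturated ring carbon.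

How high should the barrier be? The forecaster reasoned that the two methyl groups on C7 would weaken C7-O4. It reasoned that the benzo ring would stay intact, and that less ring stabilisation would be lost. It expected some help from the amide nitrogen, which should donate electrons into the ring. The forecaster concluded that all three features would lower the barrier.

How long should the two bonds be at the transition state? The forecaster reasoned that the tertiary centre C7 would let the carbon-oxygen bond break ahead of the new carbon-carbon bond. It therefore expected C7-O4 to be stretched and C3-C5 to be longer than C7-O4.

What does the calculation say about the energy? Counting starts at the starting minimum, in gas-phase electronic energy, if nothing else is said. Structures and energies were computed with OrbMol v2 (a neural network potential). The step comes out with a 29.0 kcal/mol barrier. The blind guess of 28.0 kcal/mol for the barrier lay 1.0 kcal/mol too low. A single initial conformer stands behind the barrier.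

And the balance between the two sides? The calculation arrives at a reaction energy of -3.1 kcal/mol between the path's two minima.

What do the bonds look like at the transition state? The bond orders are Wiberg's, computed with GFN2-xTB. The two bonds drawn as forming and breaking stand at a bond order of 0.31 for C3-C5 at the saddle and a bond order of 0.29 for C7-O4. Around the ring carbons and the oxygen, the same structure has a bond order of 1.25 for C1-C5 and a bond order of 1.44 for O4-C1. In the allyl part, it has a bond order of 1.37 for C9-C7 and a bond order of 1.53 for C3-C9.

What remains is the two lengths. For the breaking bond, the reactant has C7-O4 measuring 1.46 Å at the reactant end, and the optimised saddle point shows C7-O4 measuring 2.08 Å in the transition state. The guess of 2.30 Å for C7-O4 proved 0.22 Å too long.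

For the forming bond, the product has C3-C5 at 1.56 Å in the path's last minimum, and the optimised saddle point shows C3-C5 of length 2.23 Å at the saddle. The guess of 2.50 Å for C3-C5 turned out 0.27 Å too long. The potential was built to copy ωB97M-V/def2-TZVPD. The energy of the saddle point was lowered by three tenths of a kcal/mol, to agree with DFT on like steps.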